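`C[C:9]1=[C:8](c2ccncc2)[CH2:5][C:2](=[O:6])[CH2:3]1>>C[C:9]([C:8](c1ccncc1)=[CH2:5])=[CH2:3].[C-:2]#[O+:6]`

`CC(C)(C)[C:8]1=[C:9](C)[CH2:3][C:2](=[O:6])[CH2:5]1>>CC(C)(C)[C:8]([C:9](C)=[CH2:3])=[CH2:5].[C-:2]#[O+:6]`

Each of the two reactions drawn here, read from left to right, is a cheletropic loss of carbon monoxide from a cyclic ketone to a diene.

Both reactions start from a five-membered cyclic ketone with one ring double bond. C2 is the carbonyl carbon and bears O6, C3 and C5 are the methylene groups on either side of it, and C8 and C9 share the ring double bond, with C5 on C8 and C3 on C9. C9 carries a methyl group in both reactants. In both reactions the bonds C5-C2 and C3-C2 break, and no bond forms between atoms that were apart. C5-C8 rises to a double bond, C9-C3 rises to a double bond, and C8-C9 drops to a single bond. C2-O6 rises to a triple bond. The one change lies on C8: the 4-pyridyl member has a pyridine ring bonded there through the carbon opposite the ring nitrogen, and the tert-butyl member has a tert-butyl group bonded there through its quaternary carbon. C8 is the end of neither broken bond; it stands next to C5, an end of C5-C2, and it belongs to both C5-C8 and C8-C9. The products are carbon monoxide, made of C2 and O6, and an open-chain diene with the sequence C5, C8, C9, C3, which keeps the methyl group on C9 and the varied group on C8.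

Two barriers that lie 1.0 kcal/mol or less apart count as too close to call; electronic energy and the level B3LYP-D3(BJ)/def2-SVP apply to every barrier here; a barrier means, for both members, the height above the reactant at its lowest located minimum; each structure is the one optimised in the gas phase, with the solvent model added by a single-point calculation. The barriers in the gas phase are 55.9 kcal/mol for the 4-pyridyl member and 58.2 kcal/mol for the tert-butyl member; the 4-pyridyl member's is the lower by 2.3 kcal/mol. In a conductor-like polarizable continuum model of acetonitrile the calculation gives 58.5 kcal/mol for the 4-pyridyl member and 60.6 kcal/mol for the tert-butyl member, a gap of 2.1 kcal/mol with the 4-pyridyl member as the lower. From the gas phase to the conductor-like model of acetonitrile the 4-pyridyl member's barrier moves by +2.6 kcal/mol and the tert-butyl member's by +2.4 kcal/mol; taken as the tert-butyl member's barrier less the 4-pyridyl member's, the gap is +2.3 kcal/mol in the gas phase and +2.1 kcal/mol in the conductor-like model of acetonitrile, a move of 0.2 kcal/mol. Across 320 counted pairs of 264 reactions in this class, a single barrier moves by a median of 2.0 kcal/mol, the gap of a pair by a median of 0.3 kcal/mol, signs left aside; eight of ten gaps stay within 0.6 kcal/mol; where the gap is called in the gas phase, in 131 pairs, the order holds in the conductor-like model of acetonitrile in 116, turns in none and is too close to call in 15; the count takes in this pair too. With a further pair of the class in view, the estimate of the gap in the conductor-like model of acetonitrile is the gap in the gas phase, to within 0.6 kcal/mol in eight cases of ten; a single barrier is another matter: its median move, 2.0 kcal/mol, is at least twice the gap's, 0.3 kcal/mol; how true the continuum model is lies outside these numbers. With 0.2 kcal/mol, the move of this pair's gap lies within the allowance of 0.6 kcal/mol; the order of the two holds, with the 4-pyridyl member the lower in the gas phase as in the conductor-like model of acetonitrile.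

How often such an estimate holds was counted on some computed cases of the class; for further cases it may hold less often.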